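`[Ni:2]([CH2:1][CH2:4]c1cnn(-c2ccc(Br)cc2)c(c1Oc1ccc(OC)cc1)=O)(<-[P:5](C)(C)C)[Br:3]`

The organic partner is a pyridazinone ring carrying a chain of C4 and C1, and that chain is bound to the metal through C1, which is bonded to Ni2. The ring bears a methoxyphenoxy group on the carbon beside the one holding C4, a carbonyl beside that, and a bromophenyl group on the neighbouring ring nitrogen. Your question was this: how much does it cost H4 to pass from C4 to Ni2? Here is the step, from the nickel alkyl complex to the nickel hydride holding its alkene: `[Ni:2]([CH2:1][CH2:4]c1cnn(-c2ccc(Br)cc2)c(c1Oc1ccc(OC)cc1)=O)(<-[P:5](C)(C)C)[Br:3]>>[NiH:2]<-1(<-[CH2:1]=[CH:4]1c1c(Oc2ccc(OC)cc2)c(n(-c2ccc(cc2)Br)nc1)=O)(<-[P:5](C)(C)C)[Br:3]`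

An arrow in the drawing marks a ligand atom that lends electrons to the metal, and arrows from neighbouring carbons stand together for one side-on hold. As drawn, the step is a beta-hydride elimination at nickel. By the drawing, Ni2-H4 forms, and C4-H4 breaks; C4 joins Ni2 as part of the bound alkene. In the starting complex Ni2 holds trimethylphosphine and bromide. Though it is not drawn, at the start H4 and C4 are already held by Ni2, an agostic contact. The neural network potential OrbMol v2 gave the coordinates and energies. The complex was taken as a singlet throughout. At the start C1 stands across Ni2 from P5, at the end the former H4 from Br3, and no rearranged form was examined.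

The forecaster had the structures, the type of step, the method and a remark on the start, but no number. The forecaster took the start to be an agostic species already, with much of the approach paid for, and saw only a short transfer of H4 left through a compact arrangement of Ni2, C1, C4 and H4. It reasoned that nickel with only two ordinary ligands was electron-poor, with a low-lying empty orbital, and it looked for a small barrier. It placed H4 opposite the weakly donating bromide, a seat that suited a strongly donating hydride, and thought that replacing C1, held across from the phosphine, by the side-on alkene eased a mildly strained arrangement. It took the electron-poor ring on C4 to release H4 somewhat more readily and to leave an alkene that accepted electrons well from the nickel hydride, while the aryloxy group added only some crowding. Trading a carbon-hydrogen bond and a nickel-carbon bond for a nickel-hydride bond and a held alkene seemed slightly uphill from the start. It placed the saddle point late, near the hydride-alkene end, with Ni2-H4 already short.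

Take the moving hydrogen first. C4-H4 is 1.18 Å at the start. At the start Ni2-C4 is 2.13 Å. At the start Ni2-H4 is 1.67 Å, at the saddle point 1.45 Å, at the end 1.45 Å. On Ni2-H4 at the transition state the forecaster offered 1.47 Å, which is 0.02 Å too long. The saddle-point length of C4-H4 is left out, as the method fixes it less well.

The chain comes next. C1-C4 measures 1.40 Å in the transition state, against 1.49 Å at the start and 1.35 Å at the end. Ni2-C1 goes from 1.87 Å at the start to 1.99 Å at the transition state.

Then come the two ligands. At the start Ni2-P5 is 2.25 Å, at the saddle point 2.18 Å, at the end 2.13 Å. Ni2-Br3 passes from 2.29 Å through 2.34 Å in the transition state to 2.36 Å. At the start the angle C1-Ni2-Br3 is 97°, at the saddle point 94°, at the end 95°.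

OrbMol v2 aims to copy ωB97M-V/def2-TZVPD, and a small network taught at that level on like steps corrected the electronic energies. Now for the number you asked about. Gas-phase electronic energy is meant, measured from the first minimum. The cost of moving H4 from C4 to Ni2 is a barrier that comes to 5.7 kcal/mol. A single starting conformer lies behind the barrier. The guess for the barrier, 6.0 kcal/mol, proved 0.3 kcal/mol too high. The step ends 1.3 kcal/mol above its start. On the end minus the start the forecaster named 3.0 kcal/mol, which is 1.7 kcal/mol too high. Zero-point energy is left out of the electronic energies, while a hydrogen moves in this step. Only this one step of the cycle was computed.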